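Start with the groups on the reacting atoms, as drawn in `Br[C:3]#[N+:4][O-:2].CC(=O)/[CH:6]=[CH:1]/C(F)(F)F>>CC(=O)[C@@H:6]1[O:2][N:4]=[C:3](Br)[C@H:1]1C(F)(F)F`. As drawn, from left to right, this step is a 1,3-dipolar cycloaddition of a nitrile oxide to an alkene.

The nitrile oxide `[O-:2][N+:4]#[C:3]Br` has three reacting atoms in a row: C3, N4 and O2. C3 carries a bromine atom and is joined to N4 by a triple bond. N4 carries a formal positive charge and O2 a formal negative charge. The alkene `CC(=O)/[CH:6]=[CH:1]/C(F)(F)F` has two reacting atoms, C1 and C6, joined by a double bond, and each of them carries one hydrogen. C6 carries an acetyl group, so a ketone carbonyl stands right next to the double bond. C1 carries a trifluoromethyl group. These two groups are drawn trans across the double bond.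

The ends of the two molecules pair up in one particular way: C3 meets C1, the carbon with the trifluoromethyl group, and O2 meets C6, the carbon with the acetyl group. Two bonds form in this step, C3-C1 and O2-C6. C3-N4 drops to a double bond, and C1-C6 drops to a single bond. The acetyl carbonyl, the carbon-fluorine bonds and the bond to bromine stay as drawn. At the saddle point the reacting atoms form a ring of five atoms, with the acetyl carbonyl s-cis to the reacting C1-C6 double bond.

New in the product `CC(=O)[C@@H:6]1[O:2][N:4]=[C:3](Br)[C@H:1]1C(F)(F)F` is a five-membered ring that holds oxygen and nitrogen as neighbours. The formal charges are gone, C3 bears the bromine, and C1 and C6 are now stereocentres, each drawn with a defined configuration.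

Barriers from the complex of the two partners, in electronic energy, in the gas phase, on geometries optimised at B3LYP-D3(BJ)/def2-SVP. The two molecules first bind to a complex that lies 8.3 kcal/mol below them at B3LYP-D3(BJ)/def2-SVP; from the separated molecules the saddle point stands at 1.1 kcal/mol: the barriers here count from the complex, where the climb starts. Keep basis-set superposition in mind: with a double-zeta basis, partners that sit close use each other's basis functions, so the complex and the saddle point both come out a few kcal/mol too low relative to the separated molecules. From B3LYP-D3(BJ)/def2-SVP to B3LYP-D3(BJ)/def2-TZVP this step's barrier goes from 9.4 kcal/mol to 10.5 kcal/mol: by +1.1 kcal/mol. Of its class 1,474 steps are computed alike: for them that move has a median of +0.7 kcal/mol, and eight of ten lie between +0.1 kcal/mol and +1.2 kcal/mol: this step lies inside that span. For a next step of this class computed alike: add the class's median to the barrier at B3LYP-D3(BJ)/def2-SVP and allow for 0.6 kcal/mol: in eight of ten or more of these steps the sum lay that near the barrier at B3LYP-D3(BJ)/def2-TZVP. This step's own sum, 10.1 kcal/mol, misses its barrier at B3LYP-D3(BJ)/def2-TZVP by 0.4 kcal/mol: within the allowance; without the median added the miss is 1.1 kcal/mol; this step is one of the 1,474 steps counted.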